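`CC(C)O/[CH:1]=[CH:8]\[CH2:2][O:4][C:5]#[N:3]>>CC(C)O[C@@H:1]([CH:8]=[CH2:2])[N:3]=[C:5]=[O:4]`

`CC/[CH:1]=[CH:8]\[CH2:2][O:4][C:5]#[N:3]>>CC[C@H:1]([CH:8]=[CH2:2])[N:3]=[C:5]=[O:4]`

Read from left to right, both reactions drawn here are of one class: each is a [3,3]-sigmatropic rearrangement of an allylic cyanate or thiocyanate to an isocyanate or isothiocyanate.

Same in the isopropoxy member and the ethyl member: the chain from C1 out to N3. C1 and C8 share a double bond, C8 carries the methylene carbon C2, C2 is bonded to O4, and O4 holds the cyano group, with C5 triple-bonded to N3. Each reactant is an allylic cyanate. The bond changes are also shared: N3-C1 forms and O4-C2 breaks, in one step. At the transition state the reacting atoms C1, C8, C2, O4, C5 and N3 form a ring of six atoms. As drawn in the products, C1-C8 is single, while C2-C8, C5-O4 and N3-C5 are all double. The one changed group sits directly on C1, an atom that gains a bond. In the isopropoxy member, C1 carries an isopropoxy group, attached through its oxygen; in the ethyl member, C1 carries an ethyl group, attached through its methylene carbon. Each product is an isocyanate: C1 holds N3 of the isocyanate group, its hydrogen, the changed group and a vinyl group made of C8 and C2.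

Each structure is optimised at B3LYP-D3(BJ)/def2-SVP, and the harmonic frequencies are computed on it at the same level; all barriers here come from one level, B3LYP-D3(BJ)/def2-SVP, in the gas phase; a gap is called only where it is larger than 1.0 kcal/mol; a barrier means, for both members, the height above the reactant at its lowest located minimum; for the free energies every molecule counts as an ideal gas at 1 atm and 298.15 K.

The isopropoxy member comes to a barrier of 9.3 kcal/mol in electronic energy, the ethyl member to one of 15.6 kcal/mol: the two lie 6.3 kcal/mol apart, and the isopropoxy member has the lower barrier.

In free energy, the isopropoxy member has a barrier of 8.7 kcal/mol and the ethyl member one of 14.8 kcal/mol: the isopropoxy member has the lower barrier, by 6.1 kcal/mol.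

Between electronic energy and free energy the two barriers move by -0.6 kcal/mol (the isopropoxy member) and -0.8 kcal/mol (the ethyl member): the gap (the ethyl member's barrier less the isopropoxy member's) goes from +6.3 kcal/mol to +6.1 kcal/mol and so moves by 0.2 kcal/mol.

Over 206 counted pairs, made of 148 reactions of this class, a single barrier moves by a median of 0.6 kcal/mol, the gap of a pair by a median of 0.4 kcal/mol, signs left aside; eight of ten gaps stay within 1.1 kcal/mol; 141 of the pairs have a gap that is called in electronic energy: in free energy the order is kept in 125 of these, turned round in none and too close to call in 16; this pair is one of those counted.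

For a further pair of this class, the gap in electronic energy carries over to free energy as it is, within 1.1 kcal/mol in eight cases of ten; against a gap's 0.4 kcal/mol, a barrier's own median move is 0.6 kcal/mol: more, but not twice as much; none of these numbers says how accurate the harmonic treatment is.

Worked on this pair: a move of 0.2 kcal/mol, within the allowance of 1.1 kcal/mol; the order of the two holds, with the isopropoxy member the lower in electronic energy as in free energy.

How often such an estimate holds was counted on some computed cases of the class; for further cases it may hold less often.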